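Which groups sit on or next to the reacting atoms of `[CH:2]#[N+:8][NH-:5].COC(=O)CN1C(=O)[CH:9]=[CH:3]C1=O>>COC(=O)CN1C(=O)[C@@H:9]2[CH:2]=[N:8][NH:5][C@@H:3]2C1=O`? On the left, C2 carries one hydrogen and a triple bond to N8, and N8 bears the formal positive charge. N5, bonded to N8, carries one hydrogen and the formal negative charge. In the other molecule, C9 and C3 are joined by a double bond, each carries one hydrogen, and each is bonded to a carbonyl carbon.

As drawn, from left to right, this step is a 1,3-dipolar cycloaddition of a nitrile imine to an alkene.

What does the alkene belong to as a whole? C9 and C3 are members of a five-membered cyclic imide: two carbonyl carbons flank the ring nitrogen, and that nitrogen carries a methylene group bonded to a methyl ester group. The nitrile imine is a chain of three heavy atoms, C2, N8 and N5, and its two hydrogens are its only substituents.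

Which bonds are new on the product side, and which are gone? Two bonds form: C2-C9 and N5-C3. No drawn bond breaks. C9-C3 drops to a single bond. C2-N8, a triple bond on the left, is a double bond on the right.

What is the product? It is one molecule with no formal charges, built from two five-membered rings that share C9-C3. The new ring runs through C9, C2, N8, N5 and C3, and the other ring is the imide. C9 and C3 are drawn as stereocentres.

By reaction energy is meant the difference between the separate, relaxed molecules of the two sides; the two levels differ in how the energy is computed, not in the structures: the geometries are those of B3LYP-D3(BJ)/def2-SVP; all energies are electronic energies in the gas phase.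

The reaction energy of this step is -65.8 kcal/mol at B3LYP-D3(BJ)/def2-SVP, -70.8 kcal/mol at ωB97M-V/def2-TZVP: a shift of -5.0 kcal/mol.

In this class, with 323 steps counted, the same change of level shifts the reaction energy by -5.1 kcal/mol in the median, by -6.4 kcal/mol to -2.9 kcal/mol in eight of ten; this step is among those counted and lies inside that span.

As to a further step of the class, its reaction energy at B3LYP-D3(BJ)/def2-SVP less 5.1 kcal/mol stands for the one at ωB97M-V/def2-TZVP, allowing 2.2 kcal/mol (how far that span reaches from its median); it is the shift's spread that the margin measures: how near either level comes to the true value is another matter.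

On this step: -65.8 kcal/mol less 5.1 kcal/mol gives -70.9 kcal/mol; the value computed at ωB97M-V/def2-TZVP is -70.8 kcal/mol, 0.1 kcal/mol away, inside the margin.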